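`C/[N+:7]([O-:1])=[CH:9]/C#N.COC(=O)[C:8]#[N:3]`

A methyl group on N7, a hydrogen and a cyano group on C9, and a methyl ester group on C8 are what the structures show beside the reacting atoms in `C/[N+:7]([O-:1])=[CH:9]/C#N.COC(=O)[C:8]#[N:3]>>COC(=O)[C:8]1=[N:3][C@@H:9](C#N)[N:7](C)[O:1]1`. The step drawn here, read from left to right, is a 1,3-dipolar cycloaddition of a nitrone to a nitrile. The nitrone `C/[N+:7]([O-:1])=[CH:9]/C#N` offers a chain of three reacting atoms, O1, N7 and C9. O1 is singly bonded to N7 and carries the formal negative charge; N7 carries the formal positive charge and the methyl group; C9 is joined to N7 by a double bond and bears one hydrogen and the cyano group. The atoms of that cyano group carry no labels, and none of its bonds changes. The nitrile `COC(=O)[C:8]#[N:3]` offers two reacting atoms, C8 and N3, joined by a triple bond. C8 is attached directly to the carbonyl carbon of the ester group, whose single-bonded oxygen bears the methyl group, and N3 is the terminal atom, with no substituent. Two bonds form: C9-N3 joins the carbon end of the nitrone to the nitrogen of the nitrile, and O1-C8 joins the oxygen of the nitrone to the carbon of the nitrile. C9-N7 drops to a single bond, and N3-C8 drops from a triple to a double bond. The product `COC(=O)[C:8]1=[N:3][C@@H:9](C#N)[N:7](C)[O:1]1` holds a new five-membered ring, which runs through O1, N7, C9, N3 and C8, and it has no formal charges on N7 and O1. C9 is now a stereocentre bearing hydrogen, the cyano group, N7 and N3.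

Both barriers are electronic energies in the gas phase, counted from the separated molecules, on geometries from B3LYP-D3(BJ)/def2-SVP. +1.3 kcal/mol: by so much this step's barrier moves from B3LYP-D3(BJ)/def2-SVP, 12.3 kcal/mol, to ωB97M-V/def2-TZVP, 13.6 kcal/mol. Its class, 36 steps computed alike, has a median of +3.2 kcal/mol for that change, with eight of ten from +1.3 kcal/mol to +4.0 kcal/mol: this step lies at the lower edge of that span. In eight of ten or more of these steps the class's median, added to the barrier at B3LYP-D3(BJ)/def2-SVP, gave the barrier at ωB97M-V/def2-TZVP to within 1.9 kcal/mol: on a next step of the class computed alike allow for that much. On this step itself 12.3 kcal/mol with the median added gives 15.5 kcal/mol, 1.9 kcal/mol from the 13.6 kcal/mol at ωB97M-V/def2-TZVP: within that allowance; without the median added the miss is 1.3 kcal/mol; this step is one of the 36 steps counted.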